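Question: for `COC(=O)[C@H]1C[N:7]([Si:1](C)(C)C)[C:6]1=[O:2]>>COC(=O)[C@H]1C[N:7]=[C:6]1[O:2][Si:1](C)(C)C`, which bonds have to be made and broken, between which labelled atoms, and how high is the barrier of the step?

As drawn, from left to right, this step is a 1,3-shift of a silyl group from nitrogen to oxygen.

Si1-O2 has to be made and Si1-N7 has to be broken. Two others change between the drawn structures: N7-C6 rises to a double bond, and C6-O2 drops to a single bond.

The reactant is a four-membered lactam. Its ring holds N7, C6, a methylene carbon and a methine carbon. N7 is the ring nitrogen: it is bonded to the methylene carbon, to C6 and to Si1, and it bears no hydrogen. C6 is the carbonyl carbon of the lactam: it is bonded to N7 and to the methine carbon, and it carries O2 as a terminal oxygen. Si1 bears three methyl groups, and these stay on it on both sides of the arrow. The silyl group stands on N7 and O2 stands on C6, so the four atoms run in the chain Si1, N7, C6, O2, with the two ends unbonded in the reactant. The methine carbon is bonded to C6 and to the methylene carbon, and it carries one hydrogen and the methyl ester group. It is the one stereocentre as drawn, and no bond at it changes.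

The product keeps the four-membered ring, which now holds a carbon-nitrogen double bond. In it the new Si1-O2 bond links the trimethylsilyl group through O2 to C6, and N7 bears no substituent beyond its two ring bonds. The ester carbonyl group is now the one carbonyl group in the molecule.

In this class one molecule passes through the saddle point; level, geometries and harmonic frequencies: B3LYP-D3(BJ)/def2-SVP, gas phase; both barriers count from the reactant at its lowest located minimum.

Added here is the change in zero-point energy, the energy that a molecule's vibrations keep even at absolute zero.

The barrier goes from 40.1 kcal/mol in electronic energy to 39.7 kcal/mol with zero-point energy: by -0.4 kcal/mol.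

Over 104 counted reactions of the class: a median of -0.5 kcal/mol, -0.8 kcal/mol to -0.3 kcal/mol for four in five.

A margin of 0.3 kcal/mol around the electronic barrier less 0.5 kcal/mol took in at least four in five of these reactions: keep it for a further reaction.

For this reaction the median correction gives 39.6 kcal/mol, the computed barrier 39.7 kcal/mol: a gap of 0.1 kcal/mol, inside the margin.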